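Which bonds change in this step, and between which named atoms?

In the sulfide `COC[S:2]C`, S2 bears two carbon groups: a methyl group and a methoxymethyl group, whose methylene carbon stands between S2 and the ether oxygen. S2 bears no oxygen and no hydrogen. In the peracid `Fc1cc(F)cc([C:8](=[O:1])[O:6][OH:5])c1`, C8 bears a phenyl ring with two fluorine atoms, both meta to the ring carbon that holds C8. C8 also carries O1 as a doubly bonded carbonyl oxygen and O6 by a single bond. O6 is joined to O5 by the peroxide bond, and O5 bears H5. No atom on either side of the step carries a formal charge. The step as drawn is `COC[S:2]C.Fc1cc(F)cc([C:8](=[O:1])[O:6][OH:5])c1>>COC[S@:2](C)=[O:5].Fc1cc(F)cc([C:8]([OH:1])=[O:6])c1`.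

The step drawn here, read from left to right, is an oxidation of a sulfide or thiophene at sulfur by a peracid.

Two bonds form and two break, all among S2, O1, O5, O6 and H5. S2-O5 forms, and O5-O6 breaks, so O5 passes from the peroxide unit to the sulfur. O5-H5 breaks and H5-O1 forms, so H5 passes to the oxygen that was the carbonyl oxygen of the peracid. In the same step, C8-O1 drops to a single bond and O6-C8 rises to a double bond. The bonds within the methyl group, the methoxymethyl group and the fluorinated ring stay as drawn.

The sulfur product has S2 doubly bonded to O5 as drawn, and S2 is a stereocentre there, drawn in one configuration. The other product is a carboxylic acid, in which O6 is now the carbonyl oxygen and O1 bears the former H5.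

Both barriers count from the separated molecules, at B3LYP-D3(BJ)/def2-SVP, with geometries and harmonic frequencies of that level, as ideal gases at 298.15 K and 1 atm each; in this class two molecules meet at the saddle point. Added here are the changes in zero-point energy and thermal enthalpy and the entropy term, which is minus the temperature times the change in entropy. A correction of +10.2 kcal/mol leads from 3.3 kcal/mol in electronic energy to 13.5 kcal/mol in free energy. Two molecules become one unit at the saddle point, so free motion turns into vibration: the entropy term alone comes to +10.3 kcal/mol. 69 reactions of the class are counted: their median correction is +10.5 kcal/mol, and four of five run from +9.8 kcal/mol to +11.9 kcal/mol; here it lies inside that range. Adding 10.5 kcal/mol to the electronic barrier of each of these reactions gave the one in free energy to within 1.4 kcal/mol in at least four cases in five: the margin to keep. Here: 3.3 kcal/mol plus 10.5 kcal/mol makes 13.8 kcal/mol, against 13.5 kcal/mol computed: 0.3 kcal/mol apart, inside the margin.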